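Student: How high is the barrier when `C[CH2:3][CH:9](C)[NH2:8]` hands a hydrogen and an ethyl carbon over to `[H]/[N:1]=[N:6]/[H]`, and what does the saddle point look like?

Tutor: Let me begin with what a forecaster thought who saw only the drawn structures. The forecaster reasoned that handing over a saturated carbon should cost a great deal beside handing over a hydrogen. It reasoned that C3 would have to sit between C9 and N6 with poor orbital overlap. On the energy balance the forecaster argued that the weak pi bond of the nitrogen-nitrogen partner would make that partner a high-energy species. Even so, the forecaster expected the cleavage of a carbon-carbon bond to keep the barrier high.

For the geometry, the forecaster expected the exchange of heavy atoms at C3 to be the main event, with the new bond to N6 still long at the transition state. The hydrogen was thought to be easy to shift between its two nitrogens. The forecaster argued that H8 should turn acidic as C9 and N8 take on iminium character, and that N1 should turn basic as N6 takes up the carbon. It therefore expected H8 to sit roughly in the middle, slightly on the side of N1. With both exchanges pictured as partly advanced, the forecaster judged that the transition state would be central.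

Before any number, read the bookkeeping off the structures yourself. The whole reaction is `C[CH2:3][CH:9](C)[NH2:8].[H]/[N:1]=[N:6]/[H]>>[H]/[N:8]=[CH:9]\C.C[CH2:3][NH:6][NH2:1]`. Two bonds form: N1-H8 is a new bond, and so is C3-N6. Two bonds break: H8-N8 is lost, and C3-C9 is lost. C9-N8 rises to a double bond in the product `[H]/[N:8]=[CH:9]\C`, and N6-N1 drops to a single bond in the product `C[CH2:3][NH:6][NH2:1]`. At the transition state the reacting atoms N1, H8, N8, C9, C3 and N6 form a ring of six atoms.

The energies are electronic energies at B3LYP-D3/TZVP in the gas phase, each side as the set optimised it, each molecule on its own: the energies and the saddle point come from the RGD1 data set, which assigned the saddle point to this reaction with a trained classifier and reports no path followed from it at a DFT level. Ours are the bond orders (Wiberg, IAO basis) and the IAO charges, at B3LYP-D3(BJ)/def2-SVP on the set's geometries.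

Take the hydrogen side of the ring to begin with. The optimised saddle point has N1-H8 measuring 1.46 Å at the transition state, and the forecast of 1.25 Å for N1-H8 was 0.21 Å too short. The bond that this hydrogen gives up appears there as H8-N8 measuring 1.13 Å.

Now the carbon side. The same structure shows C3-N6 measuring 2.23 Å; on that distance, the forecast of 2.10 Å for C3-N6 was 0.13 Å too short, which counts as a hit. Next to it in the ring stands C3-C9 measuring 2.63 Å.

Lengths of different kinds of bond are awkward to set against one another, and bond orders put all four on one scale. For the two breaking bonds, the bond order of H8-N8 at the transition state, 0.60, is larger than that of C3-C9, 0.29. For the two forming bonds, the bond order of C3-N6 at the transition state, 0.40, is larger than that of N1-H8, 0.30. The two bonds that only change their order come out with a C9-N8 bond order of 1.50 at the transition state and an N6-N1 bond order of 1.54.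

How far has each bond come between the reactant picture and the product picture? On the hydrogen exchange: N1-H8 has made 33% of its change in bond order at the transition state, and H8-N8 has made 35% of its change in bond order. At the carbon, C3-N6 has made 41% of its change in bond order, and C3-C9 has made 70% of its change in bond order. At the transition state, C3-N6 is less advanced than C3-C9. Over the ring as a whole, the four forming and breaking bonds have made 45% of their change in bond order on average at the transition state. The blind forecast that the transition state would be central holds: the saddle point is central.

That leaves the energies, which is where your question began. Between the two sides the calculation finds a reaction energy that comes to -6.5 kcal/mol. For the way back there is a reverse barrier above the separate products that comes to 63.2 kcal/mol. In the forward direction the climb comes out as a barrier of 56.7 kcal/mol above the separate reactants, and the blind forecast of 62.0 kcal/mol for the barrier was 5.3 kcal/mol too high.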